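Notes to self on one cycloaddition. Start with the drawn structures. The diene `Cl[C:3]([CH:9]=[CH2:8])=[CH2:4]` carries a chlorine on C3, one of its two inner carbons; C9 is the other inner carbon, and the two ends C8 and C4 are plain methylene groups. The alkene `C/[CH:6]=[CH:1]/[N+](=O)[O-]` has the nitro group on C1 and a methyl group on C6, on opposite sides of the double bond. The product `C[C@H:6]1[CH2:4][C:3](Cl)=[CH:9][CH2:8][C@@H:1]1[N+](=O)[O-]` is a six-membered carbocycle with the chlorine still on C3.

Reading the bonds off: C8-C1 forms and C4-C6 forms. C8-C9, C3-C4 and C1-C6 each drop to a single bond, and C9-C3 rises to a double bond. So the nitro-bearing carbon ends up joined to the diene end that lies away from the chlorine, and the methyl-bearing carbon to the methylene next to C3. At the saddle point the reacting atoms form a ring of six atoms, and the approach is endo.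

How high is the barrier, and how does the number depend on the level that is asked? Convention for everything below: the level is B3LYP-D3(BJ)/def2-SVP in the gas phase and the energies are given in electronic energy, unless something else is named; a barrier is counted from the separated molecules. All geometries come from that level; every other level is a single point on them.

Shifts first, going through the levels by name. With the plain parent of the geometry's level, set against B3LYP-D3(BJ)/def2-SVP, B3LYP/def2-SVP//B3LYP-D3(BJ)/def2-SVP raises the barrier, counted from the separated molecules, by 10.4 kcal/mol, both in electronic energy in the gas phase. Next, set against B3LYP-D3(BJ)/def2-SVP, M06-2X/def2-TZVP//B3LYP-D3(BJ)/def2-SVP raises the barrier, counted from the separated molecules, by 5.8 kcal/mol, both in electronic energy in the gas phase. Then, set against B3LYP-D3(BJ)/def2-SVP, ωB97M-V/def2-TZVP//B3LYP-D3(BJ)/def2-SVP raises the barrier, counted from the separated molecules, by 6.8 kcal/mol, both in electronic energy in the gas phase. For the remaining pair, set against B3LYP-D3(BJ)/def2-SVP, ωB97X-D/def2-SVP//B3LYP-D3(BJ)/def2-SVP raises the barrier, counted from the separated molecules, by 4.3 kcal/mol, both in electronic energy in the gas phase. And set against B3LYP-D3(BJ)/def2-SVP, ωB97X-D/def2-TZVP//B3LYP-D3(BJ)/def2-SVP raises the barrier, counted from the separated molecules, by 8.0 kcal/mol, both in electronic energy in the gas phase.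

Now the barriers themselves: on the geometries optimised at B3LYP-D3(BJ)/def2-SVP, the saddle point's and those of the minima on both sides, the barrier in electronic energy above the separated molecules in the gas phase comes to 11.4 kcal/mol at B3LYP-D3(BJ)/def2-SVP, 21.7 kcal/mol at B3LYP/def2-SVP, 17.1 kcal/mol at M06-2X/def2-TZVP, 18.1 kcal/mol at ωB97M-V/def2-TZVP, 15.6 kcal/mol at ωB97X-D/def2-SVP and 19.3 kcal/mol at ωB97X-D/def2-TZVP.

What about the energy of the whole reaction? The geometry's own level finds a reaction energy of -48.5 kcal/mol in electronic energy between the separate, relaxed molecules of the two sides at B3LYP-D3(BJ)/def2-SVP in the gas phase. The single points yield a reaction energy of -40.3 kcal/mol in electronic energy between the separate, relaxed molecules of the two sides at B3LYP/def2-SVP//B3LYP-D3(BJ)/def2-SVP in the gas phase. Next comes a reaction energy of -48.0 kcal/mol in electronic energy between the separate, relaxed molecules of the two sides at M06-2X/def2-TZVP//B3LYP-D3(BJ)/def2-SVP in the gas phase. After that stands a reaction energy of -49.9 kcal/mol in electronic energy between the separate, relaxed molecules of the two sides at ωB97M-V/def2-TZVP//B3LYP-D3(BJ)/def2-SVP in the gas phase. The remaining pair has a reaction energy of -56.4 kcal/mol in electronic energy between the separate, relaxed molecules of the two sides at ωB97X-D/def2-SVP//B3LYP-D3(BJ)/def2-SVP in the gas phase and a reaction energy of -49.3 kcal/mol in electronic energy between the separate, relaxed molecules of the two sides at ωB97X-D/def2-TZVP//B3LYP-D3(BJ)/def2-SVP in the gas phase.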